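`C[N:9]1[C:6](=[O:10])[C:8](=[O:4])[CH:2]=[C:3]1c1ccco1`

The bonds that have to break are N9-C6 and C6-C8, both at the carbonyl carbon C6, in the reaction as drawn: `C[N:9]1[C:6](=[O:10])[C:8](=[O:4])[CH:2]=[C:3]1c1ccco1>>C/[N:9]=[C:3](\c1ccco1)[CH:2]=[C:8]=[O:4].[C-:6]#[O+:10]`. The step drawn here, read from left to right, is a loss of carbon monoxide from a pyrrole-2,3-dione to an imidoylketene.

The reactant holds a five-membered ring of N9, C6, C8, C2 and C3. N9 carries a methyl group and is bonded to C6 and C3. C6 bears O10 as a carbonyl oxygen, and C8 beside it bears O4 in the same way, which places two carbonyl groups on adjacent ring atoms. C2 carries a hydrogen and is double-bonded to C3. C3 carries a furan ring, joined through the furan carbon next to the furan oxygen. Every bond in the products joins atoms that are already bonded in the reactant, so nothing has to be made between atoms that start apart.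

With N9-C6 and C6-C8 broken, C6 and O10 stand apart as carbon monoxide, in which C6-O10 rises to a triple bond and C6 bears O10 alone. The other product is an open chain with the ring gone. In it, N9-C3 rises to a double bond, C2-C3 drops to a single bond, and C8-C2 rises to a double bond. N9 now bears the methyl group and C3 the furan ring, while C8 is bonded to C2 and O4 alone. C8-O4 is drawn as a double bond on both sides of the arrow.

Geometries from B3LYP-D3(BJ)/def2-SVP; on them electronic energies in the gas phase, barriers from the reactant at its lowest located minimum. The barrier of this step: 46.4 kcal/mol at B3LYP/def2-SVP; 46.4 kcal/mol at B3LYP-D3(BJ)/def2-SVP; the move, 0.0 kcal/mol. Over 125 steps of the class, computed alike, that change has a median of -0.6 kcal/mol; its middle eight tenths run from -1.1 kcal/mol to -0.2 kcal/mol: this step lies over the upper end of that span. The barrier at B3LYP/def2-SVP with the class's median added came within 0.5 kcal/mol of the barrier at B3LYP-D3(BJ)/def2-SVP in eight of ten or more of these steps: allow for as much on a next step of the class. For this step the sum did not come within the allowance: 45.8 kcal/mol, 0.6 kcal/mol from its barrier at B3LYP-D3(BJ)/def2-SVP; with nothing added the two barriers lie 0.0 kcal/mol apart; this step is itself among the 125 steps counted.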